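`C=[C:7](/[C:3](N)=[CH:4]\C)[NH2:5]`

In both reactions one new bond, N5-C4, forms between the amine nitrogen on C7 and the methyl-bearing alkene carbon. That closes a ring of four atoms: N5, C7, C3 and C4. As drawn, C3-C4 drops to a single bond, N5 becomes an ammonium centre with a formal positive charge, and C3 takes a formal negative charge. The bond between C3 and C7 is drawn single on both sides of the arrow.

The amino member reads `C=[C:7](/[C:3](N)=[CH:4]\C)[NH2:5]>>C=[C:7]1[C-:3](N)[C@H:4](C)[NH2+:5]1`, and the hydrogen member reads `C=[C:7](/[CH:3]=[CH:4]\C)[NH2:5]>>C=[C:7]1[CH-:3][C@@H:4](C)[NH2+:5]1`. The only difference between them is the group on C3, an amino group in one case and a hydrogen atom in the other. C3 lies inside the ring that closes. It is bonded to C4, the carbon that receives the nitrogen, and it is the atom that carries the negative charge in the product. The varied group is thus attached to a reacting atom, though to none of the two atoms joined by the new bond.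

Three questions are open. How high is the climb in each case, and what does the exchange on C3 do to it? Where does each step end in energy? How does the new bond look at each saddle point?

On conventions, barriers are counted from the minimum at the reactant end of the path; unless something else is named they are given in electronic energy, in the gas phase, at ωB97M-V/def2-TZVP//B3LYP-D3(BJ)/def2-SVP. For the climb, the calculation gives that going from the hydrogen member to the amino member raises the barrier in electronic energy above the minimum at the reactant end of the path at ωB97M-V/def2-TZVP//B3LYP-D3(BJ)/def2-SVP in the gas phase by 1.7 kcal/mol, from 69.4 kcal/mol to 71.1 kcal/mol.

The end point of the step bears the charge on C3 directly beside the varied group. According to the calculation, the reaction energy in electronic energy between the minima at the two ends of the path at ωB97M-V/def2-TZVP//B3LYP-D3(BJ)/def2-SVP in the gas phase for the amino member, 60.4 kcal/mol, is higher than that for the hydrogen member, 58.1 kcal/mol.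

The remaining question concerns the saddle point itself, and here bond orders are Wiberg bond orders in the IAO basis, at B3LYP-D3(BJ)/def2-SVP. On its position along the path, the calculation finds that the transition state is late in both members. For the bond that closes the ring, the two members are about the same in the N5-C4 distance and the share of its change in bond order that N5-C4 has made, all at the transition state.

The climb can also be read at the level of the geometries. There the calculation yields a barrier for the hydrogen member of 70.3 kcal/mol in electronic energy above the minimum at the reactant end of the path at B3LYP-D3(BJ)/def2-SVP in the gas phase. For the other case it yields a barrier for the amino member of 71.0 kcal/mol in electronic energy above the minimum at the reactant end of the path at B3LYP-D3(BJ)/def2-SVP in the gas phase.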